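`CC[C:3](C)=[N+:8]=[N-:6].Cl[C:5]#[CH:9]`

Five atoms make the ring in which the bonds change at the transition state, C3, N8, N6, C5 and C9, in the reaction `CC[C:3](C)=[N+:8]=[N-:6].Cl[C:5]#[CH:9]>>CC[C@@:3]1(C)[N:8]=[N:6][C:5](Cl)=[CH:9]1`. Start with the diazo compound. C3 carries a methyl group and an ethyl group, and a double bond joins it to N8. N8 is the middle nitrogen and bears the formal plus charge. N6 is the end nitrogen, bears the formal minus charge and is joined to nothing else. The chain C3, N8, N6 therefore has a carbon at one end and a nitrogen at the other, and these two ends are the atoms that take up a new bond in this step. The other reactant is chloroacetylene: a triple bond between C5 and C9, with chlorine on C5 and hydrogen on C9.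

Now read across the arrow. The labels pair C3 with C9 and N6 with C5, so the carbon end of the diazo unit meets the alkyne carbon that carries hydrogen, and the nitrogen end meets the alkyne carbon that carries chlorine. Two new bonds form in this one step, C3-C9 and N6-C5. Every atom of both reactants stays in the product. The formal charges of the diazo unit are gone, and the product is a neutral ring of five atoms. That ring holds a double bond between N8 and N6, a second double bond between C5 and C9, and C3 as its one saturated atom. C3 now has four different neighbours, methyl, ethyl, N8 and C9, so it is a stereocentre, and the product is drawn as one hand of it.

How high is the barrier of this step?

Each number in a solvent rests on single points at the gas-phase geometries, in electronic energy at B3LYP-D3(BJ)/def2-SVP, and is set against the gas phase; the barrier is counted from the complex of the two partners; up to 0.5 kcal/mol counts as about the same. For this ring closure the calculation gives a barrier of 12.3 kcal/mol in the gas phase. For acetonitrile, the conductor-like model leaves the barrier unchanged to the tenth of a kcal/mol; SMD lowers it by 0.7 kcal/mol: the first counts as about the same as in the gas phase. For toluene, the conductor-like model raises the barrier by 0.1 kcal/mol; SMD lowers it by 0.4 kcal/mol: both count as about the same as in the gas phase. Acetonitrile and toluene leave the barrier about where the other does, 0.1 kcal/mol apart, both in the conductor-like model. The charges are IAO charges. The labelled atoms are C3, the diazo carbon, N8 and N6, the two diazo nitrogens, and C5 and C9, the two alkyne carbons; at them C3-C9 and N6-C5 form, C3-N8 drops to a single bond and C9-C5 drops to a double bond. Signs aside, the labelled atoms bear about as much charge at the transition state as at the reactant end of the path. Take 100 steps computed alike whose labelled atoms bear about as much charge, signs aside, at the transition state: acetonitrile in the conductor-like model lowers the barrier in 51 of them, leaves it about the same in 33 and raises it in 16; this step is among the 33 with about the same barrier; in SMD acetonitrile lowers this step's barrier.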